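The forecaster had the drawn structures, the list of bonds that change, the level and the medium. It had no energy, no length and no bond order from the calculation.

What do the structures show? The reactant is `C#CC1=CCOC1`, a five-membered ring with one oxygen, and an ethynyl group on a ring alkene carbon. With labels it reads `C#CC1=CC[O:8][CH2:6]1`. C6 is the ring methylene carbon next to O8, and it carries both H6a and H6b. In the step C6-H6a breaks, C6-H6b breaks, and H6a-H6b forms. Dihydrogen leaves, and what remains is drawn as `C#CC1=CC[O+:8]=[C-:6]1`, with C6 bearing no hydrogen and a formal negative charge beside a formally positive O8.

How high did the forecaster think the climb would be? The forecaster reasoned that a loss of dihydrogen from one saturated carbon is among the most demanding closed-shell steps, since both hydrogens would have to approach each other while both bonds to carbon stretch. No base and no metal would help, the forecaster argued. It reasoned that the neighbouring oxygen should ease the cost by supporting the empty orbital that would develop at C6. The barrier was still expected to be very high.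

What shape was expected at the saddle point? The forecaster pictured an unsymmetrical arrangement. H6b was expected to leave like a hydride and to stay fairly close to C6. H6a was expected to have moved further from C6 and to be largely bonded to H6b already. The forecaster judged the step to be heavily uphill, so the transition state should look like the product rather than like the reactant.

Now the geometry. Both bonds from carbon to hydrogen start alike: the optimised reactant has C6-H6a measuring 1.11 Å at the reactant end of the path and C6-H6b measuring 1.11 Å. At the saddle point three of the four named atoms, C6, H6a and H6b, form a ring, and O8 stands outside it.

Where is H6a? The saddle point shows C6-H6a measuring 1.26 Å at the transition state. The forecast of 1.75 Å for C6-H6a came out 0.49 Å too long.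

Where is H6b? The same structure has C6-H6b measuring 1.91 Å. On this second distance, the forecast of 1.35 Å for C6-H6b came out 0.56 Å too short.

How close have the two hydrogens come to each other? In the calculation one finds H6a-H6b measuring 0.99 Å, to be set beside H6a-H6b measuring 0.76 Å at the product end of the path.

What does the step cost? For what follows, energies are given in electronic energy at ωB97M-V/def2-TZVP//B3LYP-D3(BJ)/def2-SVP in the gas phase, unless something else is named, and a barrier is counted from the minimum at the reactant end of the path. The climb comes out as a barrier of 87.0 kcal/mol in electronic energy above the minimum at the reactant end of the path at ωB97M-V/def2-TZVP//B3LYP-D3(BJ)/def2-SVP in the gas phase. The blind forecast of 82.0 kcal/mol for the barrier in electronic energy above the minimum at the reactant end of the path at ωB97M-V/def2-TZVP//B3LYP-D3(BJ)/def2-SVP in the gas phase came out 5.0 kcal/mol too low.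

How far have the bonds come at the top? A convention is needed here: bond orders are Wiberg bond orders in the IAO basis and charges are IAO charges, at B3LYP-D3(BJ)/def2-SVP. Bond by bond, C6-H6b has covered 56% of the way to its product bond order at the transition state, and C6-H6a has covered 39% of the way to its product bond order. For the new bond, H6a-H6b has covered 38% of the way to its product bond order. By this measure, the two hydrogens are less fully bonded to each other than the forecaster expected. Over all three, the three forming and breaking bonds have made 44% of their change in bond order on average. As to the place of the saddle point along the path, the blind forecast that the transition state would be late does not hold: this is a central transition state.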